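Which bonds have to be made and broken in `[N-:4]=[N+:3]=[O:6].COc1ccc([C:7]#[CH:2])cc1>>COc1ccc(-[c:7]2[o:6][n:3][n:4][cH:2]2)cc1`? The step drawn here, read from left to right, is a 1,3-dipolar cycloaddition of nitrous oxide to an alkyne. The left side holds two molecules. Nitrous oxide is a chain of three atoms with N3 in the middle, N4 at one end and O6 at the other; both links of the chain are drawn double, N4 carries the formal negative charge, N3 carries the formal positive charge, and O6 carries none. The second molecule is a terminal alkyne, and its triple bond C7-C2 ends at C2 in a hydrogen atom. At the other alkyne carbon, C7, sits a benzene ring, and a methoxy group stands on that ring in the para position to C7. The right side holds one molecule, an oxadiazole: a five-membered ring of O6, N3, N4, C2 and C7, drawn with no formal charge. Two bonds form, O6-C7 and N4-C2, and the drawing shows none that comes apart entirely. O6-N3 drops to a single bond. C7-C2, the triple bond on the left, is a ring bond on the right. The oxygen end of the chain is bonded to C7, the carbon with the benzene ring, and the nitrogen end N4 is bonded to C2, the carbon with the hydrogen atom. The two reaction energies told here are taken between the separate, relaxed molecules of the two sides, as the product side's energy less the reactant side's; in this class two molecules become one; the level is B3LYP-D3(BJ)/def2-SVP in the gas phase, for geometries and harmonic frequencies too. The correction of this step is +3.6 kcal/mol: its reaction energy is -46.8 kcal/mol in electronic energy and -43.2 kcal/mol with zero-point energy. Every vibration keeps some energy even at absolute zero, its zero-point energy, and the correction is the change of that energy; where two molecules join, part of their translation and rotation turns into new vibrations, which add to the product side's zero-point energy. For the 30,156 computed steps of whatever class in which two molecules become one, the largest with 28 non-hydrogen atoms, +4.5 kcal/mol is the median correction, and from +3.4 kcal/mol to +5.6 kcal/mol lie four in five; where no class is known, the rule by the count of molecules serves: add 4.5 kcal/mol to the electronic reaction energy and keep a margin of 1.1 kcal/mol. That margin comes from the classes counted, most of them cycloadditions, and holds less often outside them. The 119 steps counted for this class have their median correction at +3.6 kcal/mol, and four in five of the corrections lie between +3.3 kcal/mol and +3.8 kcal/mol; this step lies inside that range. With the class known, add 3.6 kcal/mol to a further step's electronic reaction energy to get the one with zero-point energy, with a margin of 0.3 kcal/mol, that range's farthest reach from its median, which covers at least four in five of the counted steps; it is the correction's spread that the margin measures: how accurate the reaction energy is at this level is another matter. This step by the count of molecules: -42.3 kcal/mol, against -43.2 kcal/mol from the calculation, a gap of 0.9 kcal/mol, inside the count's margin of 1.1 kcal/mol. The class's rule on this step: -46.8 kcal/mol plus 3.6 kcal/mol gives -43.2 kcal/mol, which is the computed value to the tenth; here the class's rule comes nearer.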